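Start from the drawings. One molecule is `CCC[C:2]#[N+:6][S-:7]`: a propyl chain sits on C2, C2 is bonded to N6, and N6 is bonded to the terminal S7. S7 carries the formal negative charge and N6 the formal positive one. The other molecule is `c1coc([CH:1]=[CH2:5])n1`: the oxazole ring sits on C1 through its carbon between oxygen and nitrogen, and C1 is double-bonded to C5, a bare methylene end. So each molecule has one reacting end with a group on it and one without: C2 bears the propyl chain and S7 bears nothing, C1 bears the ring and C5 bears only hydrogens.

Two ends on each side give two ways to join them. One is the substituted carbon at sulfur path, `CCC[C:2]#[N+:6][S-:7].c1coc([CH:1]=[CH2:5])n1>>CCC[C:2]1=[N:6][S:7][C@H:1](c2ncco2)[CH2:5]1`. Here C2-C5 forms and S7-C1 forms, and the oxazole ring ends up on the carbon attached to sulfur. The other is the substituted carbon at carbon path, `CCC[C:2]#[N+:6][S-:7].c1coc([CH:1]=[CH2:5])n1>>CCC[C:2]1=[N:6][S:7][CH2:5][C@H:1]1c1ncco1`. Here C2-C1 forms and S7-C5 forms, and the oxazole ring ends up on the carbon attached to C2. On both paths C1-C5 drops to a single bond, and C2-N6 is drawn triple on the left and double on the right. Either product has a five-membered ring.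

From these structures alone the forecaster reasoned that C2 should pair with C5, the alkene end with the larger orbital coefficient. That pairing would leave S7 to close onto C1. The forecaster also argued that a bond from C2 to C1 would put the propyl chain and the oxazole ring on adjacent atoms of the forming ring, and that this would make the transition state uncomfortable. The forecaster expected that the substituted carbon at sulfur path would have the lower barrier. It also guessed a size for the gap between the two paths.

Now the energies: what follows is electronic energy at ωB97M-V/def2-TZVP on geometries from B3LYP-D3(BJ)/def2-SVP in the gas phase wherever nothing else is named, with each barrier counted from the separated molecules. On the order of the two barriers, the blind forecast that the substituted carbon at sulfur path would have the lower barrier does not hold: the barrier in electronic energy above the separated molecules at ωB97M-V/def2-TZVP//B3LYP-D3(BJ)/def2-SVP in the gas phase on the substituted carbon at carbon path, 4.4 kcal/mol, is lower than that on the substituted carbon at sulfur path, 6.2 kcal/mol. The blind forecast of 2.5 kcal/mol for the gap by which the substituted carbon at sulfur path would lie below the other, both barriers taken in electronic energy above the separated molecules at ωB97M-V/def2-TZVP//B3LYP-D3(BJ)/def2-SVP in the gas phase, came out 4.3 kcal/mol too large. Set side by side, the barrier in electronic energy above the separated molecules at ωB97M-V/def2-TZVP//B3LYP-D3(BJ)/def2-SVP in the gas phase of the substituted carbon at sulfur path lies 1.8 kcal/mol above that of the substituted carbon at carbon path. At ωB97M-V/def2-TZVP, the substituted carbon at carbon path is favoured over the substituted carbon at sulfur path, of the paths computed. The levels tried are split on it: a share of them name the other path. At the level of the geometries, the barrier in electronic energy above the separated molecules at B3LYP-D3(BJ)/def2-SVP in the gas phase on the substituted carbon at carbon path, 0.0 kcal/mol, and that on the substituted carbon at sulfur path, -0.2 kcal/mol, are about the same. Now the two products. The reaction energy in electronic energy between the separate, relaxed molecules of the two sides at ωB97M-V/def2-TZVP//B3LYP-D3(BJ)/def2-SVP in the gas phase on the substituted carbon at carbon path, -48.2 kcal/mol, and that on the substituted carbon at sulfur path, -48.5 kcal/mol, are about the same.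

What do the two transition states look like? Bond orders are Wiberg bond orders in the IAO basis and charges are IAO charges, at B3LYP-D3(BJ)/def2-SVP. The transition state is early in both paths. On the two new bonds, the two forming bonds have made 26% of their change in bond order on average at the transition state of the substituted carbon at sulfur path, and the two forming bonds have made 31% of their change in bond order on average at the transition state of the substituted carbon at carbon path. For the balance between those two bonds, the synchronicity at the transition state of the substituted carbon at sulfur path, 0.81, is smaller than that at the transition state of the substituted carbon at carbon path, 0.88.

Then the atoms, one at a time. At the propyl-bearing carbon, the charge on C2 at the transition state of the substituted carbon at carbon path, 0.14 e, and that at the transition state of the substituted carbon at sulfur path, 0.13 e, are about the same. The two alkene carbons come next, and the substituted carbon at carbon path has a charge of -0.21 e on C1 at the transition state of the substituted carbon at carbon path and a charge of -0.27 e on C5. Turning to the substituted carbon at sulfur path, it has a charge of -0.15 e on C1 at the transition state of the substituted carbon at sulfur path and a charge of -0.29 e on C5. At the sulfur end, the charge on S7 at the transition state of the substituted carbon at sulfur path, 0.00 e, is more negative than that at the transition state of the substituted carbon at carbon path, 0.05 e.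

Does the charge on S7 at the transition state go along with the barrier here?

In this pair the lower barrier in electronic energy above the separated molecules at ωB97M-V/def2-TZVP//B3LYP-D3(BJ)/def2-SVP in the gas phase goes with the more positive charge on S7 at the transition state.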